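`O=[C:1]=[CH2:4].FC[C:2]#[CH:3]`

In the ketene, C1 carries the oxygen and C4 is a methylene end. In the alkyne, C2 carries the fluoromethyl group and C3 carries a hydrogen. The step as drawn is `O=[C:1]=[CH2:4].FC[C:2]#[CH:3]>>O=[C:1]1[CH2:4][C:2](CF)=[CH:3]1`. The step drawn here, read from left to right, is a [2+2] cycloaddition of a ketene with an alkyne to a cyclobutenone. Two bonds form, C4-C2 and C1-C3, while C4-C1 drops to a single bond and C2-C3 drops to a double bond. The drawn product holds a ring of four carbon atoms.

The forecaster reasoned that C1 would be the electrophilic carbon and that C4 would close the ring afterward. It reasoned that C3 should attack C1 because positive character would then sit on C2, next to the fluoromethyl group. The forecaster thought that the fluoromethyl group would make the alkyne a poorer nucleophile than a plain alkyl alkyne. The forecaster assumed that neither partner would be strongly activated, and it inferred the height of the barrier from that. The forecaster expected the attack of C3 on C1 to lead, with C4-C2 still long at the saddle point. The forecaster judged that the geometry would be neither very early nor very late, so it pictured a central transition state. The forecaster pictured the ketene fragment rotating after the saddle point, and it inferred a path in two stages.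

A sceptic fixes the terms before reading a number: barriers are counted from the complex of the two partners; unless something else is named they are given in electronic energy, in the gas phase, at B3LYP-D3(BJ)/def2-SVP, and by bond order is meant the Wiberg bond order in the IAO basis.

How far apart do C4 and C2 stand, and C1 and C3? 3% into the stretch of the path in which the bonds change, the electronic energy at B3LYP-D3(BJ)/def2-SVP in the gas phase stands at 14.1 kcal/mol above the complex of the two partners; C4-C2 is 2.77 Å long (bond order 0.02), C1-C3 is 2.28 Å long (0.11).

Where on the path does the saddle lie? The transition state comes at 38% of the stretch of the path in which the bonds change.

How high is it? The saddle carries a barrier in electronic energy above the complex of the two partners at B3LYP-D3(BJ)/def2-SVP in the gas phase that comes to 27.9 kcal/mol. Beside it stands a barrier in electronic energy above the complex of the two partners at ωB97M-V/def2-TZVP//B3LYP-D3(BJ)/def2-SVP in the gas phase that comes to 33.6 kcal/mol. The blind forecast of 28.0 kcal/mol for the barrier in electronic energy above the complex of the two partners at B3LYP-D3(BJ)/def2-SVP in the gas phase was 0.1 kcal/mol too high, which counts as a hit.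

And how far have the bond changes come there? The blind forecast that the transition state would be central holds: judged by how far the bond changes have come, the transition state is central.

Which bond moves sooner, C1-C3 or C4-C2? C1-C3 is half changed at 33% of the stretch of the path in which the bonds change, and C4-C2 is half changed at 54% of that stretch. At the saddle point, C1-C3 is further along than C4-C2 at the transition state. The blind forecast that C1-C3 would change before C4-C2 along the path holds: along the path C4-C2 lags behind C1-C3.

Does the path pass in one sweep or in two stages? The forecast that the path would run in two stages does not hold: the path runs in one stage.

And further along, how long are C4-C2 and C1-C3? 73% into the stretch of the path in which the bonds change, the electronic energy at B3LYP-D3(BJ)/def2-SVP in the gas phase stands at 10.6 kcal/mol above the complex of the two partners; C4-C2 is 2.08 Å long (bond order 0.73), C1-C3 is 1.53 Å long (0.93). The point at 73% of that stretch is not the path's end: its energy stands 51.2 kcal/mol above the minimum at the product end of the path. The calculation gives a reaction energy in electronic energy between the minima at the two ends of the path at B3LYP-D3(BJ)/def2-SVP in the gas phase that comes to -40.6 kcal/mol.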